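At first sight of the two structures the forecaster thought of a pericyclic group transfer of the ene type. Partner A is `C=[CH2:8]`, which bears H8 and C8, and partner B is `[H]/[N:2]=[CH:10]/[CH:7]=[C:1]=[NH:9]`, which bears C1, N2, C7, N9 and C10. Partner B is an open chain of five heavy atoms, running N2, C10, C7, C1 and N9. N2 is doubly bonded to C10, C10 is singly bonded to C7, and C7 and N9 are both doubly bonded to C1, so C1 is the central carbon of a cumulated unit. Partner A carries H8 on C8, and C8 is doubly bonded to the other carbon. In the product C8 is bonded to C1, the former H8 sits on N2, and C1 still bears N9. Two bonds form, C1-C8 and N2-H8, and one breaks, C8-H8. Along the chain, N2-C10 drops to a single bond, C7-C10 rises to a double bond and C1-C7 drops to a single bond. Six of the seven named atoms, namely C1, C7, C10, N2, H8 and C8, close a ring at the transition state, and C1-N9 lies outside it.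

The forecaster judged the moving hydrogen to be vinylic and not allylic, and it reasoned that this feature would make the step costly. The forecaster argued that a vinylic carbon-hydrogen bond was strong. It reasoned that C8 would find no adjacent pi system to support it once H8 had left. The new bond to C1 would have to carry the whole burden of that loss. The forecaster concluded that the barrier would lie above that of an ordinary ene reaction with an alkyl donor. At the transition state H8 should stand between C8 and N2. The C8-H8 bond should be stretched beyond its equilibrium value, and the N2-H8 bond should still be long. The forecaster reasoned that the strong bond being broken would keep the geometry central between reactant and product.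

The level is ωB97M-V/def2-TZVP//B3LYP-D3(BJ)/def2-SVP in the gas phase and the energies are given in electronic energy, unless something else is named; a barrier is counted from the separated molecules. The frontier orbitals of the separated molecules open the calculated account. Partner A has the HOMO of partner A at -7.5 eV at B3LYP-D3(BJ)/def2-SVP and the LUMO of partner A at 0.1 eV at B3LYP-D3(BJ)/def2-SVP. Partner B has the HOMO of partner B at -6.3 eV at B3LYP-D3(BJ)/def2-SVP and the LUMO of partner B at -0.9 eV at B3LYP-D3(BJ)/def2-SVP. The gap from the HOMO of partner A to the LUMO of partner B at B3LYP-D3(BJ)/def2-SVP, 6.6 eV, and the gap from the HOMO of partner B to the LUMO of partner A at B3LYP-D3(BJ)/def2-SVP, 6.5 eV, are about the same. Reaching the saddle point costs both molecules deformation, and the electronic distortion energy of partner B at B3LYP-D3(BJ)/def2-SVP in the gas phase, 23.4 kcal/mol, is larger than that of partner A, 17.6 kcal/mol. The energy balance of the step can then be written out: the 17.6 kcal/mol of electronic energy to distort partner A, the 23.4 kcal/mol of electronic energy to distort partner B and the electronic interaction energy of -14.0 kcal/mol between them add up to the barrier of 27.0 kcal/mol in electronic energy above the separated molecules at B3LYP-D3(BJ)/def2-SVP in the gas phase. For the same saddle point the calculation also yields a barrier in electronic energy above the separated molecules at ωB97M-V/def2-TZVP//B3LYP-D3(BJ)/def2-SVP in the gas phase that comes to 36.9 kcal/mol. The blind forecast of 49.0 kcal/mol for the barrier in electronic energy above the separated molecules at ωB97M-V/def2-TZVP//B3LYP-D3(BJ)/def2-SVP in the gas phase lies 12.1 kcal/mol over the calculated value.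

The geometry of that saddle point comes next. The path has a single stage. The new carbon-carbon contact stands at a C1-C8 distance of 1.99 Å at the transition state, against a C1-C8 distance of 1.49 Å at the product end of the path. The bond that breaks goes from a C8-H8 distance of 1.10 Å at the reactant end of the path to a C8-H8 distance of 1.26 Å at the transition state. The forecast of 1.40 Å for C8-H8 is 0.14 Å longer than the calculated value. On the receiving side the optimised structures have an N2-H8 distance of 1.01 Å at the product end of the path and an N2-H8 distance of 1.44 Å at the transition state. The forecast of 1.32 Å for N2-H8 is 0.12 Å shorter than the calculated value.

Electron bookkeeping gives a second view of the same structure. By bond order is meant the Wiberg bond order in the IAO basis, at B3LYP-D3(BJ)/def2-SVP. The three bonds that form or break carry a bond order of 0.44 for C1-C8 at the transition state, a bond order of 0.33 for N2-H8 and a bond order of 0.55 for C8-H8. The chain of partner B shows a bond order of 1.59 for N2-C10, a bond order of 1.33 for C7-C10 and a bond order of 1.36 for C1-C7. Outside the ring stands a bond order of 1.99 for C1-N9. C1-C8 stands at 42% of its change in bond order; N2-H8 stands at 35% of its change in bond order; C8-H8 stands at 41% of its change in bond order. Across this set, the three forming and breaking bonds have made 39% of their change in bond order on average. The step has a synchronicity of 0.95 at the transition state. As to the place of the structure along the path, the blind forecast that the transition state would be central does not hold: the saddle point is early.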